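You have two molecules in front of you, and the groups at their reacting atoms can be read straight off the drawing: `C=CC[N:2]=[N+:9]=[N-:6].COB(OC)[C:4]#[CH:7]>>C=CC[n:2]1[n:9][n:6][c:4](B(OC)OC)[cH:7]1`. As drawn, from left to right, this step is a 1,3-dipolar cycloaddition of an azide to an alkyne. What sits on the azide's nitrogen chain? N2 carries the allyl group through its methylene carbon, the middle nitrogen N9 bears the formal positive charge, and the terminal nitrogen N6 bears the formal negative charge and has no substituent. And on the alkyne? C4 carries a boron atom with two methoxy groups on it, and C7 carries one hydrogen. Which atoms meet? Two bonds form: N2-C7 joins the allyl-bearing nitrogen to the hydrogen-bearing carbon, and N6-C4 joins the terminal nitrogen to the boron-bearing carbon. What is new in the product? A five-membered triazole ring of N2, N9, N6, C4 and C7, in which N2 bears the allyl group, C4 the boron atom and C7 its hydrogen, and the formal charges of the azide are gone. On geometries from B3LYP-D3(BJ)/def2-SVP throughout: electronic energies in the gas phase, with barriers from the complex of the two partners. This step's barrier is 18.1 kcal/mol at B3LYP/def2-SVP and 16.9 kcal/mol at B3LYP-D3(BJ)/def2-SVP: it moves by -1.2 kcal/mol. In its class 93 steps are computed alike, median move -1.0 kcal/mol; between -1.9 kcal/mol and +0.4 kcal/mol fall eight of ten moves: this step lies inside that span. Here the allowance outweighs the class's median move, -1.0 kcal/mol; take what B3LYP/def2-SVP gives for the barrier of a next step computed alike, add the class's median, and the result estimates the B3LYP-D3(BJ)/def2-SVP barrier within an allowance of 1.4 kcal/mol: no fewer than eight of ten counted steps lay within the allowance. If nothing is added, this step's barrier at B3LYP/def2-SVP is 1.2 kcal/mol off the one at B3LYP-D3(BJ)/def2-SVP; the sum with the median is 17.1 kcal/mol, 0.2 kcal/mol the distance left: within the allowance. This step is one of the 93 steps counted.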